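Bonds to make and break in `C[S@:9](=[O:8])[C:7](C)(C)[CH2:5]c1cccnc1>>C[S:9][OH:8].C[C:7](C)=[CH:5]c1cccnc1`: H5-O8 forms, while H5-C5 and C7-S9 break. As drawn, from left to right, this step is a sulfoxide syn elimination. The reactant, `C[S@:9](=[O:8])[C:7](C)(C)[CH2:5]c1cccnc1`, is a sulfoxide. Note for later: S9 is a stereocentre as drawn, and it carries a methyl group, C7, and O8 through a double bond. C7 carries two methyl groups, S9 and C5. C5 is a methylene carbon holding H5 and one further hydrogen, and it is joined to a pyridine ring at the carbon two ring bonds away from the ring nitrogen. H5 passes from C5 to O8, and S9 leaves C7. One product, `C[S:9][OH:8]`, is a sulfenic acid: S9 stands between a methyl group and O8, and O8 holds the former H5. The sulfur-oxygen bond, drawn double in the reactant, is drawn single here. The other product, `C[C:7](C)=[CH:5]c1cccnc1`, is an alkene: C5-C7 rises to a double bond. C7 ends up with two methyl groups on it, C5 with one hydrogen and the pyridine ring. Every barrier is taken from the reactant at its lowest located minimum; all barriers rest on electronic energies from B3LYP-D3(BJ)/def2-SVP; nothing was optimised in a solvent model: the gas-phase geometries are kept, and the energy in such a model is computed on them as they are. In the gas phase this step's barrier is 21.6 kcal/mol; in a conductor-like polarizable continuum model of toluene it is 22.9 kcal/mol, and the shift is +1.3 kcal/mol. With 127 steps of this class counted, the median shift of the barrier is +1.1 kcal/mol; eight of ten lie between +0.4 kcal/mol and +1.6 kcal/mol; this step, itself not counted, lies within that span. With a further step of the class in view, the barrier in the gas phase plus 1.1 kcal/mol serves as the estimate of the one in the conductor-like model of toluene, in most cases within 0.7 kcal/mol, the span's greatest distance from the median; such a margin leaves the continuum model's own error aside; with 0.7 kcal/mol of margin on 1.1 kcal/mol, eight cases of ten share the sign of the shift, while its size runs from +0.4 kcal/mol to +1.6 kcal/mol: which way is settled, how far is not. For the step at hand, 21.6 kcal/mol plus 1.1 kcal/mol gives 22.7 kcal/mol; the barrier computed in the conductor-like model of toluene is 22.9 kcal/mol, so that 0.2 kcal/mol lies between the two, inside the margin; without the 1.1 kcal/mol of the rule the gap is 1.3 kcal/mol.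

How often such an estimate holds was counted on some computed cases of the class; for further cases it may hold less often.

B3LYP-D3(BJ)/def2-SVP puts this step's gas-phase barrier too low: on the same geometries ωB97M-V/def2-TZVP gives 34.3 kcal/mol.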